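In `COc1cccc(C[S:3][O:8][CH2:1][C:5]#[CH:6])c1>>COc1cccc(C[S@@:3]([CH:6]=[C:5]=[CH2:1])=[O:8])c1`, which bonds have to be made and broken, and between which atoms?

C6-S3 has to be made and C1-O8 has to be broken. As drawn, from left to right, this step is a [2,3]-sigmatropic rearrangement of a propargylic sulfenate to an allenyl sulfoxide.

Start with the reactant, `[CH:6]#[C:5][CH2:1][O:8][S:3]Cc1cccc(OC)c1`. Its sulfur, S3, holds two single bonds, one to a benzylic methylene carbon and one to O8. O8 is joined to C1, a methylene carbon, and C1 is joined to C5. C5 and C6 are the two carbons of a triple bond, and C6 is the terminal one. The chain of reacting atoms therefore runs S3, O8, C1, C5, C6, with S3 and C6 at its two ends. C1 carries two hydrogens, C6 carries one, and C5 carries none. The benzylic methylene links S3 to a benzene ring, and a methoxy group stands meta to that methylene on the ring. This part of the molecule is drawn the same on both sides of the arrow.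

Now take the changes in turn. C6-S3 forms and joins the two ends of the chain. C1-O8 breaks, and O8 stays on sulfur alone. Three further bonds change their order. O8-S3 rises to a double bond. C5-C1 rises to a double bond. C6-C5 drops from a triple bond to a double bond. At the saddle point, the reacting atoms S3, O8, C1, C5 and C6 form a ring of five atoms.

What is new in the product, `[CH2:1]=[C:5]=[CH:6][S@@:3](=[O:8])Cc1cccc(OC)c1`, is an allenyl group attached to sulfur through C6, with C1 as its methylene end, and a sulfur-oxygen double bond. S3 now bears the benzylic methylene, C6 and O8.

Counted from the reactant at its lowest located minimum; in this class one molecule passes through the saddle point; all at B3LYP-D3(BJ)/def2-SVP in the gas phase, the geometries and harmonic frequencies too. Added here is the change in zero-point energy, the energy that a molecule's vibrations keep even at absolute zero. 21.4 kcal/mol in electronic energy, 20.0 kcal/mol with zero-point energy: a correction of -1.4 kcal/mol. Over 66 counted reactions of the class: a median of -1.5 kcal/mol, -1.8 kcal/mol to -1.3 kcal/mol for four in five. For a further reaction of the class: its electronic barrier less 1.5 kcal/mol, margin 0.3 kcal/mol: enough in at least four of five counted reactions. Here: 19.9 kcal/mol with the median correction, 20.0 kcal/mol by the calculation: 0.1 kcal/mol apart, inside the margin.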